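I read the groups off the drawing: `[CH2:5]S(=O)(=O)[C@H]1C[C@H](n2cc(c(=O)[nH]c2=O)C)O[C@@H]1CO.COC(=O)[CH:2]=[CH2:1]>>[C@H]1([C@H](C[C@H](n2cc(C)c([nH]c2=O)=O)O1)S([CH2:5][CH2:1][CH:2]C(=O)OC)(=O)=O)CO`. C5 is a methylene carbon with an unpaired electron, and it sits on the sulfonyl group. The sulfur also bears a carbon of a five-membered ring. C1 is the bare methylene end of the alkene in the methyl acrylate. C2 is its neighbour, and C2 bears the ester group. One bond forms, C5-C1. C1-C2 turns into a single bond. In the product the unpaired electron sits on C2, beside the ester group.

In kind, the step is an attack of a carbon radical on an alkene bearing an acceptor group.

Now I weigh what the structures suggested before any numbers. The forecaster reasoned that the sulfonyl group offers scant stabilisation, so the radical should stay reactive. The forecaster expected a low intrinsic barrier and an early transition state. The forecaster judged the radical electrophilic and the alkene electron-poor, and it reasoned that this poor polar match should push the barrier up somewhat. The forecaster assumed that contacts between the acrylate and the polar nucleoside would be partly lost at the saddle point, and this should add a little more. The forecaster reasoned that an exothermic step with an early transition state should keep the forming bond long.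

I go to the transition state. The computed structure has C5-C1 at 2.30 Å in the transition state. The forecast of 2.30 Å for C5-C1 came out right to the printed digit. For comparison, the product has C5-C1 of length 1.54 Å at the product end of the path.

Next, the alkene carbons. I line up C1-C2 measuring 1.32 Å at the reactant end of the path, C1-C2 measuring 1.35 Å at the saddle point and C1-C2 measuring 1.48 Å at the end of the path.

Now the height. The scale is gas-phase electronic energy, from the complex of the two partners. OrbMol v2 (a neural network potential) produced both geometries and energies. The computation yields a 4.9 kcal/mol barrier. The blind forecast of 8.0 kcal/mol for the barrier was 3.1 kcal/mol too high. For the whole step I write down a -32.8 kcal/mol reaction energy, from one end of the path to the other. A single conformer and arrangement of the partners was followed, and a lower one may exist. The potential was built to copy ωB97M-V in def2-TZVPD.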